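Before anything else, look at what is drawn: `F[C@H:6]([CH:5]=[CH2:8])[CH2:9][C:7](F)=[CH2:3]`. Which groups sit on the reacting atoms? C6 carries a fluorine and a hydrogen, and it is bonded to C5 and to C9. C5 is the inner carbon of a vinyl group whose end carbon is C8. C9 is a methylene carbon bonded to C7. C7 carries the second fluorine, and its double bond runs to the methylene end C3. You can walk a chain of six carbons, C8, C5, C6, C9, C7, C3, with a double bond at either end.

Now read the whole change: `F[C@H:6]([CH:5]=[CH2:8])[CH2:9][C:7](F)=[CH2:3]>>F/[CH:6]=[CH:5]/[CH2:8][CH2:3][C:7](F)=[CH2:9]`. What must happen? C8-C3 forms and C6-C9 breaks. C5-C6 rises to a double bond and C9-C7 rises to a double bond. C8-C5 drops to a single bond and C7-C3 drops to a single bond.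

Where, then, is the fork, when every path makes and breaks the same bonds? It lies in the names. At the transition state the reacting atoms form a ring of six atoms, and that ring can lie roughly as in the chair form of cyclohexane or as in its boat form. The product can be the E-alkene `C=C(F)CC/C=C/F` or the Z-alkene `C=C(F)CC/C=C\F`. Two shapes and two alkenes give four paths: the chair E-alkene path, the boat E-alkene path, the chair Z-alkene path and the boat Z-alkene path.

What would you guess from the structures alone? The forecaster reasoned that the chair would keep the central carbons C5 and C7 apart. It expected the boat to suffer eclipsing and repulsion between those middle carbons, and it judged that the boat would lie above the chair for either alkene. The forecaster thought that the fluorine on C6 would sit pseudo-equatorial on the way to the E-alkene and pseudo-axial on the way to the Z-alkene. It reasoned that a pseudo-axial fluorine would be destabilising near the passing hydrogen on C8. The forecaster expected that the barriers would rise from the chair E-alkene path through the chair Z-alkene path and the boat E-alkene path to the boat Z-alkene path.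

Energies are given in electronic energy at ωB97M-V/def2-TZVP//B3LYP-D3(BJ)/def2-SVP in the gas phase and a barrier is counted from the reactant at its lowest located minimum, unless something else is named. The blind forecast that the barriers would rise in the order the chair E-alkene path, the chair Z-alkene path, the boat E-alkene path and the boat Z-alkene path holds as far as the calculation tells them apart: in rising order of the barrier in electronic energy above the reactant at its lowest located minimum at ωB97M-V/def2-TZVP//B3LYP-D3(BJ)/def2-SVP in the gas phase: the chair E-alkene path, 39.8 kcal/mol, and the chair Z-alkene path, 40.4 kcal/mol, about the same; the boat Z-alkene path, 45.9 kcal/mol, and the boat E-alkene path, 46.3 kcal/mol, about the same.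

Look at the two chair paths. The barrier in electronic energy above the reactant at its lowest located minimum at ωB97M-V/def2-TZVP//B3LYP-D3(BJ)/def2-SVP in the gas phase of the chair Z-alkene path and that of the chair E-alkene path lie 0.6 kcal/mol apart, which counts as about the same. The chair E-alkene path and the chair Z-alkene path lie too close to name a winner. Now set each boat path beside the chair E-alkene path. The barrier in electronic energy above the reactant at its lowest located minimum at ωB97M-V/def2-TZVP//B3LYP-D3(BJ)/def2-SVP in the gas phase of the boat E-alkene path lies 6.5 kcal/mol above that of the chair E-alkene path. The barrier in electronic energy above the reactant at its lowest located minimum at ωB97M-V/def2-TZVP//B3LYP-D3(BJ)/def2-SVP in the gas phase of the boat Z-alkene path lies 6.1 kcal/mol above that of the chair E-alkene path. Across the four paths you have a range of 6.5 kcal/mol between the lowest and the highest value of the barrier in electronic energy above the reactant at its lowest located minimum at ωB97M-V/def2-TZVP//B3LYP-D3(BJ)/def2-SVP in the gas phase in the series.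

How do the products compare with the reactant? In rising order of the reaction energy in electronic energy between the reactant and the product, each at its lowest located minimum at ωB97M-V/def2-TZVP//B3LYP-D3(BJ)/def2-SVP in the gas phase: the boat Z-alkene path, 0.4 kcal/mol, and the chair Z-alkene path, 0.4 kcal/mol, and the boat E-alkene path, 0.7 kcal/mol, and the chair E-alkene path, 0.7 kcal/mol, about the same.

Now look inside the transition states. By bond order is meant the Wiberg bond order in the IAO basis, at B3LYP-D3(BJ)/def2-SVP. The transition state is central in all four paths. Start with the chair paths: the two forming and breaking bonds have made 50% of their change in bond order on average at the transition state of the chair E-alkene path, and the two forming and breaking bonds have made 50% of their change in bond order on average at the transition state of the chair Z-alkene path. The boat paths come next: the two forming and breaking bonds have made 50% of their change in bond order on average at the transition state of the boat E-alkene path, and the two forming and breaking bonds have made 49% of their change in bond order on average at the transition state of the boat Z-alkene path.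

How does that divide between the two bonds? Take C8-C3, the bond that forms: in rising order of the share of its change in bond order that C8-C3 has made at the transition state: the boat Z-alkene path, 41%, and the boat E-alkene path, 43%, about the same; the chair E-alkene path, 49%, and the chair Z-alkene path, 50%, about the same. Take C6-C9, the bond that breaks: in rising order of the share of its change in bond order that C6-C9 has made at the transition state: the chair E-alkene path, 50%, and the chair Z-alkene path, 50%, about the same; the boat E-alkene path, 57%, and the boat Z-alkene path, 57%, about the same. And the synchronicity? In rising order of the synchronicity at the transition state: the boat Z-alkene path, 0.84, and the boat E-alkene path, 0.86, about the same; the chair E-alkene path, 0.99, and the chair Z-alkene path, 1.00, about the same.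

Does the barrier go along with the share of its change that C8-C3 has made?

Among the four paths, in every pair that differs in both, the lower barrier in electronic energy above the reactant at its lowest located minimum at ωB97M-V/def2-TZVP//B3LYP-D3(BJ)/def2-SVP in the gas phase goes with the larger share of its change in bond order that C8-C3 has made at the transition state.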